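`C=C(NC(C)=O)/[CH:1]=[CH:3]\[CH:6]=[CH:4]/[CH3:8]`

Start with what sits on the reacting atoms. C8 is the methyl carbon at one end of the chain, and it holds H8. C1, at the other end, is joined to a carbon that bears the amide nitrogen and a methylene end. Here is the step as drawn: `C=C(NC(C)=O)/[CH:1]=[CH:3]\[CH:6]=[CH:4]/[CH3:8]>>C=C(NC(C)=O)[CH2:1]/[CH:3]=[CH:6]\[CH:4]=[CH2:8]`.

The step drawn here, read from left to right, is a [1,5]-sigmatropic hydrogen shift.

What has to change? H8-C8 breaks and H8-C1 forms. C3-C1 drops to a single bond, and so does C4-C6. C6-C3 rises to a double bond, and so does C8-C4.

How high should this climb be? The forecaster reasoned that the new bond to H8 would only partly repay the breaking of the old one. It expected the nitrogen lone pair near C1 to lower the barrier only slightly.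

And where should the step end? The forecaster reasoned that saturating C1 would interrupt the conjugation of the reactant. It argued that the new diene would cost stability too, since C8 would end as an unsubstituted methylene. It concluded that the product would lie above the reactant.

Now to the calculation. Here the level is ωB97M-V/def2-TZVP//B3LYP-D3(BJ)/def2-SVP in the gas phase, energies are told in electronic energy and a barrier is measured from the reactant at its lowest located minimum, save where something else is named. What does the bare electronic energy say? The calculation finds a 39.3 kcal/mol barrier above the reactant at its lowest located minimum, in electronic energy at ωB97M-V/def2-TZVP//B3LYP-D3(BJ)/def2-SVP in the gas phase. As for that height, the blind forecast of 35.0 kcal/mol for the barrier in electronic energy above the reactant at its lowest located minimum at ωB97M-V/def2-TZVP//B3LYP-D3(BJ)/def2-SVP in the gas phase proved 4.3 kcal/mol too low.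

Now walk through the kinds of energy. Put in zero-point energy and you reach a 36.3 kcal/mol barrier above the reactant at its lowest located minimum, in electronic energy with zero-point energy at ωB97M-V/def2-TZVP//B3LYP-D3(BJ)/def2-SVP in the gas phase.

What is an enthalpy of activation? It is the heat taken up at constant pressure on the way from the starting molecule to the saddle point. For this step you read a 35.5 kcal/mol barrier above the reactant at its lowest located minimum, in enthalpy at ωB97M-V/def2-TZVP//B3LYP-D3(BJ)/def2-SVP in the gas phase.

What about free energy? The harmonic treatment gives a 37.6 kcal/mol barrier above the reactant at its lowest located minimum, in free energy (harmonic, 1 atm) at ωB97M-V/def2-TZVP//B3LYP-D3(BJ)/def2-SVP in the gas phase. With the standard state changed, that treatment gives a 37.6 kcal/mol barrier above the reactant at its lowest located minimum, in free energy (harmonic, 1 M) at ωB97M-V/def2-TZVP//B3LYP-D3(BJ)/def2-SVP in the gas phase. Treat the low modes after Grimme and you read a 37.1 kcal/mol barrier above the reactant at its lowest located minimum, in free energy (low modes after Grimme, 1 atm) at ωB97M-V/def2-TZVP//B3LYP-D3(BJ)/def2-SVP in the gas phase. Change the standard state once more and the climb comes out as a 37.1 kcal/mol barrier above the reactant at its lowest located minimum, in free energy (low modes after Grimme, 1 M) at ωB97M-V/def2-TZVP//B3LYP-D3(BJ)/def2-SVP in the gas phase.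

Where does the step lead? The step has a reaction energy of 4.0 kcal/mol between the minima at the two ends of the path, in electronic energy at ωB97M-V/def2-TZVP//B3LYP-D3(BJ)/def2-SVP in the gas phase. Its ends also show a reaction energy of 5.9 kcal/mol between the minima at the two ends of the path, in electronic energy at B3LYP-D3(BJ)/def2-SVP in the gas phase. The calculation further gives a reaction energy of 1.1 kcal/mol between the reactant and the product, each at its lowest located minimum, in electronic energy at ωB97M-V/def2-TZVP//B3LYP-D3(BJ)/def2-SVP in the gas phase. The blind forecast of 6.0 kcal/mol for the reaction energy in electronic energy between the reactant and the product, each at its lowest located minimum at ωB97M-V/def2-TZVP//B3LYP-D3(BJ)/def2-SVP in the gas phase proved 4.9 kcal/mol too high.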